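The alkene `COC(=O)[C:1](OC(C)=O)=[CH2:7]` has two groups on one end: C1 carries an acetoxy group through its oxygen and a methyl ester group through its carbonyl carbon, while C7, at the other end of the double bond, is a bare methylene. Its partner `[CH:6]#[N+:4][NH-:2]` is a chain of three atoms: C6 carries one hydrogen and is triply bonded to N4, which has the formal positive charge, and N2 carries one hydrogen and the formal negative charge. The right-hand side of the step is `COC(=O)[C@@:1]1(OC(C)=O)[NH:2][N:4]=[CH:6][CH2:7]1`.

As drawn, from left to right, this step is a 1,3-dipolar cycloaddition of a nitrile imine to an alkene.

The new bonds are C6-C7 and N2-C1, and they tie the two ends of one molecule to the two ends of the other. The product is a single molecule with a ring of five atoms, running C1, N2, N4, C6, C7 and back to C1. No link between two atoms is lost outright. C7-C1 drops to a single bond, and the triple bond C6-N4 is drawn as a double bond in the ring. The product carries no formal charges. C1 now has four different partners, namely N2, C7, the acetoxy oxygen and the ester carbon, and it is drawn as one stereoisomer at that centre.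

The comparison is of electronic energies in the gas phase; each reaction energy is taken between the separate, relaxed molecules of the two sides; the two levels differ in how the energy is computed, not in the structures: the geometries are those of B3LYP-D3(BJ)/def2-SVP. The reaction energy of this step is -59.8 kcal/mol at B3LYP/def2-SVP, -66.1 kcal/mol at B3LYP-D3(BJ)/def2-SVP, a shift of -6.3 kcal/mol. Among the 323 steps counted for this class, the shift has its median at -7.1 kcal/mol; -9.2 kcal/mol to -5.6 kcal/mol holds eight of ten; this step, one of those counted, lies inside that span. On a further step of the class, the reaction energy at B3LYP-D3(BJ)/def2-SVP is estimated as the one at B3LYP/def2-SVP less 7.1 kcal/mol, give or take 2.1 kcal/mol, as far as that span reaches from the median; the margin is on the shift between the two levels alone, not on how accurate either level is. Worked on this step, -59.8 kcal/mol less 7.1 kcal/mol makes -66.9 kcal/mol; at B3LYP-D3(BJ)/def2-SVP the calculation gives -66.1 kcal/mol, a gap of 0.8 kcal/mol, inside the margin.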